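One bond has to be made and one has to be broken in `C=[C:2](C)[N@H+:6](C)[O-:7]>>C=[C:2](C)[O:7][NH:6]C`: C2-O7 forms and N6-C2 breaks. The steps classed with this one are steps that start from one molecule, taken from a public data set and computed anew; they share one pattern of bonds with it: a carbon-oxygen bond forms and a carbon-nitrogen bond breaks. In the steps of one class the same bonds change and the same ones share an atom; the members have at most 10 non-hydrogen atoms.

What is the reactant? It is a small open-chain molecule that is neutral overall and carries two formal charges on neighbouring atoms: a plus charge on N6 and a minus charge on O7. N6 has four bonds, to O7, to C2, to a methyl group and to one hydrogen. These four partners all differ, and the drawing fixes the configuration at this nitrogen. O7 has N6 as its only partner.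

What sits at the carbon that changes partner? C2 is an alkene carbon. A double bond joins it to a methylene end, and it also bears a methyl group. Its third neighbour in the reactant is N6.

How are the two atoms that must join related? C2 and O7 are both bonded to N6 and have no bond to each other, each standing one bond away from that nitrogen.

What is new in the product? In `C=[C:2](C)[O:7][NH:6]C`, the new C2-O7 bond makes O7 the link between the alkene carbon and N6, and N6 bears three partners: O7, a methyl group and one hydrogen. Both formal charges are gone.

The geometries come from B3LYP-D3(BJ)/def2-SVP; the barriers, electronic energies in the gas phase, count from the minimum at the reactant end of the path.

This step's barrier reads 35.5 kcal/mol at M06-2X/def2-TZVP and 35.0 kcal/mol at ωB97M-V/def2-TZVP, a move by -0.5 kcal/mol. In its class, 145 steps computed alike, the same change comes to -2.1 kcal/mol in the median and to between -3.2 kcal/mol and +0.1 kcal/mol in eight of ten: this step lies inside that span. Here the allowance outweighs the class's median move, -2.1 kcal/mol; take the barrier at M06-2X/def2-TZVP of a next step computed alike and add the median of its class; the barrier at ωB97M-V/def2-TZVP should lie within 2.2 kcal/mol of that: it held in eight of ten or more of these steps. Taken as it is, this step's barrier at M06-2X/def2-TZVP misses the one at ωB97M-V/def2-TZVP by 0.5 kcal/mol; the class's median added gives a sum of 33.4 kcal/mol, 1.6 kcal/mol away: within the allowance; for this one step adding the median widens the miss. The 145 steps counted include this step.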